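One molecule is drawn on each side of this step: `[H]/[N:6]=[C:7](\O)C(C)[CH:5]([OH:2])[CH:1]=C>>C=[CH:1][C:7](O)(C(C)[CH:5]=[O:2])[NH2:6]`. Sorted by what happens to the bonds, this step stands with steps that start from one molecule, from a public data set, recomputed at one level, in which likewise a carbon-carbon bond forms, a hydrogen-nitrogen bond forms, a carbon-carbon bond breaks, a hydrogen-oxygen bond breaks, a carbon-oxygen single bond becomes a double bond and a carbon-nitrogen double bond becomes a single bond. For the class it counts which bonds change and which of them share an atom, nothing else in the molecule; no member has more than 10 non-hydrogen atoms.

Which groups sit on the reacting atoms of the reactant? The reactant is an open chain. C7 carries a hydroxyl group beside its double bond to N6, and N6 bears one hydrogen. C7 is also bonded to a carbon that bears a methyl group and one hydrogen, and that carbon links C7 to C5. C5 bears one hydrogen and the hydroxyl group made up of O2 and H2. C1 is the inner carbon of a vinyl group attached to C5.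

Which bonds change between these atoms? Between the carbons, C5-C1 breaks and C7-C1 forms. At the hydrogen H2, O2-H2 breaks and N6-H2 forms. C5-O2 rises to a double bond, and C7-N6 drops to a single bond.

What shape do the reacting atoms take at the saddle point? There they form a ring of six atoms.

What is new in the product? C7 now bears the vinyl group, an amino group whose nitrogen N6 holds the former H2, and a hydroxyl group. C5 is now an aldehyde carbon, with O2 as its oxygen.

Measured from the minimum at the reactant end of the path, the two barriers share one level, B3LYP-D3(BJ)/def2-SVP, which also gave geometries and harmonic frequencies; the gas counts as ideal, 1 atm, 298.15 K; in this class one molecule passes through the saddle point. The Gibbs free energy of activation is the electronic barrier plus the changes in zero-point energy and thermal enthalpy, plus the entropy term, which is minus the temperature times the change in entropy. This step has an electronic barrier of 59.9 kcal/mol; in free energy it stands at 57.3 kcal/mol: a correction of -2.6 kcal/mol. 30 steps of the class are counted: their median correction is -2.8 kcal/mol, and four of five run from -4.2 kcal/mol to -1.8 kcal/mol; this step's correction lies inside that range. Taking 2.8 kcal/mol off the electronic barrier of each of these steps gave the one in free energy to within 1.4 kcal/mol in at least four cases in five: the margin to keep. Applied here the rule yields 57.1 kcal/mol, the calculation 57.3 kcal/mol; that leaves 0.2 kcal/mol, which is inside the margin.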